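What sits on the reacting atoms? One molecule is `C[N-:8][N+:7]#[C:6]C(F)(F)F`: its three-atom chain runs from C6 through N7 to N8. A trifluoromethyl group stands on C6 and a methyl group on N8, and N8 and N7 carry the formal charges. The other molecule is the alkene `CC[CH:2]=[C:5](C)C`. Its double bond joins C2, which bears an ethyl group and one hydrogen, to C5, which bears two methyl groups.

Which bonds can form? C6 and N8 are the two ends of the chain, and C2 and C5 are the two ends of the double bond, so two pairings exist. The methyl-bearing carbon at nitrogen path forms C6-C2 and N8-C5 and leads to `CC[C@H:2]1[C:6](C(F)(F)F)=[N:7][N:8](C)[C:5]1(C)C`. The methyl-bearing carbon at carbon path forms C6-C5 and N8-C2 and leads to `CC[C@H:2]1[N:8](C)[N:7]=[C:6](C(F)(F)F)[C:5]1(C)C`. The names say where C5, with its two methyl groups, ends up: beside N8 in the one product and beside C6 in the other. Each product holds a ring of five atoms. In each, C2-C5 drops to a single bond, and C6-N7 is drawn triple in the starting molecule and double in the ring. The fork therefore lies in the pairing of the atoms alone.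

Which pairing should go more readily? The forecaster reasoned that C5 would be the awkward atom of the alkene. It reasoned that a bond from C5 to C6 would press the two methyl groups against the trifluoromethyl group. It thought that N8 would accept C5 with less trouble, carrying only a small methyl group. The forecaster judged that C2 would be the natural partner for C6. The forecaster reasoned that the trifluoromethyl group would make its molecule poor in electrons. It expected the filled orbital of the alkene to lean toward C2. It expected the empty orbital of the other molecule to have its larger lobe on C6. The forecaster expected that the methyl-bearing carbon at nitrogen path would have the lower barrier.

Unless the sentence names something else, read every energy as electronic energy at ωB97M-V/def2-TZVP on geometries from B3LYP-D3(BJ)/def2-SVP in the gas phase and every barrier as measured from the separated molecules. On the barriers of the two paths, the blind forecast that the methyl-bearing carbon at nitrogen path would have the lower barrier does not hold: the barrier in electronic energy above the separated molecules at ωB97M-V/def2-TZVP//B3LYP-D3(BJ)/def2-SVP in the gas phase on the methyl-bearing carbon at nitrogen path, 7.2 kcal/mol, and that on the methyl-bearing carbon at carbon path, 8.1 kcal/mol, are about the same.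

What do the two saddle points look like? In each, the reacting atoms form a ring of five atoms. The optimised structures have 2.35 Å for C6-C2 and 2.53 Å for N8-C5 at the transition state of the methyl-bearing carbon at nitrogen path, and then 2.34 Å for C6-C5 and 2.50 Å for N8-C2 at the transition state of the methyl-bearing carbon at carbon path.

Bond orders are Wiberg bond orders in the IAO basis, at B3LYP-D3(BJ)/def2-SVP. On that scale, how far have the forming bonds come? Set side by side, the mean share of their change in bond order that the two forming bonds have made at the transition state of the methyl-bearing carbon at nitrogen path, 20%, and that at the transition state of the methyl-bearing carbon at carbon path, 22%, are about the same. For the position of the saddle points on their paths, the transition state is early in both paths.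

The two barriers can now be set beside each other. The barrier in electronic energy above the separated molecules at ωB97M-V/def2-TZVP//B3LYP-D3(BJ)/def2-SVP in the gas phase of the methyl-bearing carbon at carbon path and that of the methyl-bearing carbon at nitrogen path lie 0.9 kcal/mol apart, which counts as about the same. The methyl-bearing carbon at nitrogen path and the methyl-bearing carbon at carbon path lie too close to name a winner.

What of the balance within each saddle point, between its two forming bonds? The synchronicity at the transition state of the methyl-bearing carbon at nitrogen path, 0.83, is smaller than that at the transition state of the methyl-bearing carbon at carbon path, 0.89.

The two products are isomers with the same ring atoms in a different order. For the whole step, the reaction energy in electronic energy between the separate, relaxed molecules of the two sides at ωB97M-V/def2-TZVP//B3LYP-D3(BJ)/def2-SVP in the gas phase on the methyl-bearing carbon at nitrogen path, -74.9 kcal/mol, and that on the methyl-bearing carbon at carbon path, -74.6 kcal/mol, are about the same.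

The same two saddle points carry a second pair of barriers, and the barrier in electronic energy above the separated molecules at B3LYP-D3(BJ)/def2-SVP in the gas phase on the methyl-bearing carbon at nitrogen path, 1.9 kcal/mol, and that on the methyl-bearing carbon at carbon path, 2.4 kcal/mol, are about the same.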